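In `C[C:7](C)(C)[CH:6]1C(O)=C[O+:1]=[C-:8]1` a five-membered ring holds the oxygen O1, which carries a formal positive charge, and next to it the carbon C8, which carries a formal negative charge and has no substituent. The other ring neighbour of C8 is C6, a saturated carbon that bears one hydrogen and the tert-butyl group. The central carbon of that group is C7, and it holds three methyl groups. On its other side C6 is joined to the ring carbon that bears the hydroxyl group. In the product `C[C:7](C)(C)[c:8]1[o:1]cc(O)[cH:6]1` the ring atoms are the same, but the tert-butyl group stands on C8, beside O1, while C6 keeps its hydrogen and the formal charges are gone. The whole change is `C[C:7](C)(C)[CH:6]1C(O)=C[O+:1]=[C-:8]1>>C[C:7](C)(C)[c:8]1[o:1]cc(O)[cH:6]1`.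

Read off the drawn structures, the shift of the tert-butyl group asks for two events. C7-C6 breaks, and C7-C8 forms. C6 and C8 are direct neighbours, so the migrating carbon C7 and these two atoms make up a ring of three atoms at the transition state. Several things are open. How far is C7 from each of its two partners at the start of the bond changes, and what does the energy amount to there? Where on the path does the transition state lie? At which points have the two bonds of C7 changed to the midpoint? How high is the barrier?

Two conventions are needed for the walk along the path. On the electronic side, charges are IAO charges and bond orders are Wiberg bond orders in the IAO basis. On the energetic side, energies are given in electronic energy at B3LYP-D3(BJ)/def2-SVP in the gas phase, unless something else is named, and a barrier is counted from the minimum at the reactant end of the path.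

The walk starts at the reactant end, and the thing to look at there is the position of C7 between the carbon that holds it and the bare carbon next door: at 1% of the stretch of the path in which the bonds change the electronic energy at B3LYP-D3(BJ)/def2-SVP in the gas phase is 7.3 kcal/mol above the minimum at the reactant end of the path, with C7-C8 at 2.38 Å (bond order 0.06), C7-C6 at 1.62 Å (0.87).

The next place to look is the top of the profile, where the same two distances and bond orders tell how C7 is shared between C6 and C8. In the calculation, at 51% of that stretch the energy is 26.5 kcal/mol, with C7-C8 at 2.15 Å (bond order 0.34), C7-C6 at 2.11 Å (0.42). As for the saddle point itself, the transition state lies at 52% of the stretch of the path in which the bonds change, and judged by how far the bond changes have come, the transition state is central.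

The progress of each bond can be followed separately. For the bond to the old partner, C7-C6 is half changed at 47% of the stretch of the path in which the bonds change. For the bond to the new partner, C7-C8 is half changed at 62% of that stretch. As to the form of the profile, the path has a single stage.

The height of the climb remains. The path's own level yields a barrier of 26.5 kcal/mol in electronic energy above the minimum at the reactant end of the path at B3LYP-D3(BJ)/def2-SVP in the gas phase. A single-point energy on the same geometries leads to a barrier of 27.6 kcal/mol in electronic energy above the minimum at the reactant end of the path at ωB97M-V/def2-TZVP//B3LYP-D3(BJ)/def2-SVP in the gas phase.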